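`CO[Si](OC)(OC)[C@@H:3]([C:1]#[CH:4])[O:8][CH:9]=[CH2:5]`

Three groups and a hydrogen surround C3 in `CO[Si](OC)(OC)[C@@H:3]([C:1]#[CH:4])[O:8][CH:9]=[CH2:5]`: a trimethoxysilyl group bonded through silicon, an ethynyl group whose inner carbon is C1 and whose terminal carbon, C4, bears one hydrogen, and the oxygen O8 of a vinyl ether. O8 in turn is bonded to C9, a carbon that bears one hydrogen and is doubly bonded to the methylene end C5. The three methoxy groups sit on silicon, outside the set of reacting atoms. The reaction as drawn is `CO[Si](OC)(OC)[C@@H:3]([C:1]#[CH:4])[O:8][CH:9]=[CH2:5]>>CO[Si](OC)(OC)[CH:3]=[C:1]=[CH:4][CH2:5][CH:9]=[O:8]`. The step drawn here, read from left to right, is a propargyl Claisen-type [3,3]-sigmatropic rearrangement to an allene.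

The reactant is a single molecule, and the step takes place within it: the two ends of the chain, C4 of the alkyne and C5 of the vinyl group, are the atoms that become bonded. The new carbon-carbon bond C5-C4 forms, and O8-C3 breaks, which removes the link between C3 and the vinyl oxygen. Four further bonds change their order between the drawn structures. C9-O8 rises to a double bond and C5-C9 drops to a single bond. C3-C1 rises to a double bond, and the triple bond C1-C4 drops to a double bond. At the saddle point the reacting atoms C3, C1, C4, C5, C9 and O8 form a ring of six atoms. The product `CO[Si]([CH:3]=[C:1]=[CH:4][CH2:5][CH:9]=[O:8])(OC)OC` is an open chain with an allene running over C3, C1 and C4 and an aldehyde at its other end: C3 bears the trimethoxysilyl group and one hydrogen, C4 bears one hydrogen and the methylene carbon C5, and C9 bears O8.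

Gas phase, electronic energies, barriers from the reactant at its lowest located minimum; the geometries come from B3LYP-D3(BJ)/def2-SVP. 27.1 kcal/mol at B3LYP/def2-SVP, 24.6 kcal/mol at B3LYP-D3(BJ)/def2-SVP: this step's barrier moves by -2.5 kcal/mol between the two. That move has a median of -2.3 kcal/mol in its class (112 steps computed alike) and runs from -3.9 kcal/mol to -1.1 kcal/mol in eight of ten: this step lies inside that span. In eight of ten or more of these steps the class's median, added to the barrier at B3LYP/def2-SVP, gave the barrier at B3LYP-D3(BJ)/def2-SVP to within 1.6 kcal/mol: on a next step of the class computed alike allow for that much. Tried on this step: 24.8 kcal/mol expected, 24.6 kcal/mol found at B3LYP-D3(BJ)/def2-SVP: off by 0.2 kcal/mol, inside the allowance.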